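The question is which bonds change in the step `[CH:5]#[N+:4][NH-:6].O=C1C=CC(=O)N1C[CH:2]=[CH2:1]>>O=C1C=CC(=O)N1C[C@@H:2]1[CH:5]=[N:4][NH:6][CH2:1]1` and how high its barrier comes out.

Begin with the groups on the reacting atoms. The partner `[CH:5]#[N+:4][NH-:6]` is a chain of three heavy atoms, C5, N4 and N6, and hydrogen is its only substituent. C5 carries one hydrogen and is joined to N4 by a triple bond. N4 carries no hydrogen and bears the formal positive charge. N6 carries one hydrogen and bears the formal negative charge, and a single bond joins it to N4.

The other partner, `[CH2:1]=[CH:2]CN1C(=O)C=CC1=O`, has a terminal alkene. C1 is a methylene end with two hydrogens and no substituent. C2 carries one hydrogen and a methylene link to the ring nitrogen of a maleimide. That link is the only group on the reacting alkene, and it places the imide one carbon away from C2. The imide ring has five atoms and a carbon-carbon double bond of its own, and that bond stands unchanged in the drawn product.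

The product `O=C1C=CC(=O)N1C[C@@H:2]1[CH:5]=[N:4][NH:6][CH2:1]1` shows how the ends of the two partners meet. C5 is bonded to C2, the carbon with the substituent, and N6 is bonded to C1, the methylene end. Two bonds form, C5-C2 and N6-C1. The triple bond C5-N4 drops to a double bond, and C2-C1 drops to a single bond. The new ring of the product has five atoms: C2, C5, N4, N6 and C1. The formal charges on N4 and N6 are gone in the product, and C2 is now a stereocentre. At the saddle point the reacting atoms form a ring of five atoms.

Each number in a solvent rests on single points at the gas-phase geometries, in electronic energy at B3LYP-D3(BJ)/def2-SVP, and is set against the gas phase; the barrier is counted from the complex of the two partners; up to 0.5 kcal/mol counts as about the same. The calculation finds a barrier of 9.4 kcal/mol in the gas phase for this step. For acetonitrile, the conductor-like model raises the barrier by 2.4 kcal/mol; SMD raises it by 2.1 kcal/mol. For toluene, the conductor-like model raises the barrier by 1.3 kcal/mol; SMD raises it by 0.8 kcal/mol. In the conductor-like model the barrier comes out 1.1 kcal/mol higher in acetonitrile than in toluene. By charge is meant the IAO charge. The labelled atoms are C5, N4 and N6 of the three-atom chain and C2 and C1 of the terminal alkene; at them C5-C2 and N6-C1 form, C5-N4 drops to a double bond and C2-C1 drops to a single bond. Signs aside, the labelled atoms bear 0.18 e less charge at the transition state than at the reactant end of the path. Take 100 steps computed alike whose labelled atoms bear over 0.10 e less charge, signs aside, at the transition state: acetonitrile in the conductor-like model lowers the barrier in 31 of them, leaves it about the same in 36 and raises it in 33; this step is among the 33 with the higher barrier; in SMD acetonitrile raises this step's barrier.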